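Which bonds have to be made and broken in `C[N:1]=[N+:3]=[N-:8].COC(=O)CC[C:5]#[CH:9]>>COC(=O)CC[c:5]1[n:1](C)[n:3][n:8][cH:9]1`, and what sits at the reacting atoms? As drawn, from left to right, this step is a 1,3-dipolar cycloaddition of an azide to an alkyne. Two bonds have to be made: N1-C5 forms and N8-C9 forms. Nothing has to be broken outright: every atom keeps its partners. The left side holds methyl azide and a terminal alkyne that carries a methyl ester group, and the right side holds a triazole. In the azide a methyl group sits on N1, and the three nitrogens form the chain N1, N3, N8, with N1-N3 and N3-N8 as its two double bonds, a positive formal charge on N3 and a negative one on N8. C5-C9 is the triple bond of the alkyne. C9 is its terminal carbon and bears a hydrogen, while C5 bears a chain of two methylene groups that ends in the methyl ester group. In the product N1, N3, N8, C9 and C5 form a five-membered ring in which no atom carries a formal charge, and N1-N3, N3-N8 and C5-C9 are ring bonds. The methyl group on N1 and the ester chain on C5 stand on neighbouring ring atoms, and the hydrogen on C9 stands next to N8. Both levels are run on one set of geometries, from B3LYP-D3(BJ)/def2-SVP; a reaction energy is the difference between the separate, relaxed molecules of the two sides; all energies are electronic energies in the gas phase. The reaction energy of this step is -70.4 kcal/mol at B3LYP/def2-SVP, -77.3 kcal/mol at B3LYP-D3(BJ)/def2-SVP, a shift of -6.9 kcal/mol. For this class (427 counted steps), the median shift is -6.7 kcal/mol, with eight of ten between -8.2 kcal/mol and -5.3 kcal/mol; among those counted, this step lies inside that span. As to a further step of the class, its reaction energy at B3LYP/def2-SVP less 6.7 kcal/mol stands for the one at B3LYP-D3(BJ)/def2-SVP, usually to within 1.5 kcal/mol, as far as that span reaches from the median; what the margin covers is the shift's spread among the counted steps, not the error of either level. This step by the rule: -70.4 kcal/mol less 6.7 kcal/mol comes to -77.1 kcal/mol, where B3LYP-D3(BJ)/def2-SVP gives -77.3 kcal/mol; the difference, 0.2 kcal/mol, is inside the margin.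

How often such an estimate holds was counted on some computed cases of the class; for further cases it may hold less often.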